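Question: for the step drawn here, which atoms react, which bonds change, and how high is the barrier?

Answer: in `CC(=O)[N-:6][N+:9](C)=[CH2:4].N#CC[CH:5]=[CH2:1]>>CC(=O)[N:6]1[N:9](C)[CH2:4][C@@H:5](CC#N)[CH2:1]1`, N6 carries the acetyl group and a formal negative charge. N9, bonded to N6, carries a methyl group and a formal positive charge, and it is doubly bonded to C4, a methylene end with two hydrogens. The partner `[CH2:4]=[N+:9](C)[N-:6]C(C)=O` therefore presents a chain of three atoms, N6, N9 and C4, and the two ends of that chain are N6 and C4.

The other partner, `[CH2:1]=[CH:5]CC#N`, has one carbon-carbon double bond between C5 and C1. C1 is a methylene end with two hydrogens. C5 bears one hydrogen and a cyanomethyl group, which places one methylene carbon between C5 and the cyano group.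

The product `CC(=O)[N:6]1[CH2:1][C@H:5](CC#N)[CH2:4][N:9]1C` shows how the ends pair up. C4 is now bonded to C5, and N6 is now bonded to C1. Two bonds form, C4-C5 and N6-C1. The drawn double bond C4-N9 drops to a single bond, and the drawn double bond C5-C1 drops to a single bond. Walking round the product gives N6, N9, C4, C5, C1 and back to N6, a five-membered ring with two adjacent nitrogens. C5 stands between the two ring methylene carbons, holds the cyanomethyl group and is a stereocentre as drawn. N6 keeps its acetyl group and N9 keeps its methyl group, and the formal charges on both nitrogens are gone. The acetyl group and the cyano group are drawn unchanged on both sides of the arrow. The saddle point of this step has the endo shape.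

Each number in a solvent rests on single points at the gas-phase geometries, in electronic energy at B3LYP-D3(BJ)/def2-SVP, and is set against the gas phase; the barrier is counted from the complex of the two partners; up to 0.5 kcal/mol counts as about the same. The calculation gives the step a barrier of 9.1 kcal/mol in the gas phase. With the conductor-like model, acetonitrile raises the barrier by 0.5 kcal/mol; toluene raises it by 0.4 kcal/mol: both count as about the same as in the gas phase. With SMD, acetonitrile raises the barrier by 0.6 kcal/mol; toluene raises it by 0.6 kcal/mol. The conductor-like model and SMD lie within 0.5 kcal/mol of each other in the barrier, for each solvent. The charges are IAO charges. The labelled atoms are C1 and C5 of the carbon-carbon double bond and N6, N9 and C4 of the three-atom chain; C4-C5 and N6-C1 form at them, while C4-N9 and C5-C1 each drop to a single bond. At the transition state the labelled atoms bear 0.18 e less charge, signs aside, than at the reactant end of the path. Take 100 steps computed alike whose labelled atoms bear over 0.10 e less charge, signs aside, at the transition state: acetonitrile in the conductor-like model lowers the barrier in 31 of them, leaves it about the same in 37 and raises it in 32; this step is among the 37 with about the same barrier; in SMD acetonitrile raises this step's barrier.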